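`c1c(c(ccc1Br)OCc1ccccc1)Cn1nccc1[C@]([NH+:10]1CCCC1)(OCC(F)(F)F)[O-:4].c1c[c:8](=[O:3])[nH:5]cc1`

What barrier does this step have, and how long are H10-O3 and N5-H5 at its transition state?

The forecaster could see the structures, the bonds that change, the level and the medium; it could see no number of the calculation. The step as drawn is `c1c(c(ccc1Br)OCc1ccccc1)Cn1nccc1[C@]([NH+:10]1CCCC1)(OCC(F)(F)F)[O-:4].c1c[c:8](=[O:3])[nH:5]cc1>>c1cc(cc(Cn2nccc2[C@@](OCC(F)(F)F)([N:10]2CCCC2)[OH:4])c1OCc1ccccc1)Br.[OH:3][c:8]1cccc[n:5]1`. In the substrate, N10 carries H10 and a positive charge, and O4 carries a negative charge. Both of these atoms sit on one tetrahedral carbon, which also bears a trifluoroethoxy group and a ring carbon. In the pyridone, N5 carries H5, and O3 is bonded to C8. Between the two sides, O4-H5 and H10-O3 form, while N10-H10 and N5-H5 break. The drawing shows a proton relay via 2-pyridone that turns a zwitterionic tetrahedral adduct into the neutral form.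

The forecaster reasoned that the substrate would be very high in energy in the gas phase because separated charges would find no stabilisation there. It argued that O4 would be a strong base. It reasoned that N10 would be acidic with two oxygens and an electron-poor ring on the neighbouring carbon. The forecaster concluded that the step would be strongly downhill. The forecaster judged the relay ring to be preorganised, and it thought that only a contraction between the heavy atoms would have to be paid for. The forecaster argued that zero-point loss and the free energy correction would bring the effective barrier down further.

For the lengths, the forecaster expected O4 to be the strongest driving force, and it reasoned that N5-H5 should be clearly stretched. It thought that O3 would become basic enough to pull H10 from N10 only as negative charge built up on the pyridone. The forecaster inferred an early transition state from the strongly downhill step, and it expected H10-O3 to remain a contact clearly longer than a normal bond.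

Energies are gas-phase free energy (298 K and 1 atm, low modes after Grimme), measured from the minimum on the reactant side; at the reactant end the molecules lie together as one complex. Both geometries and energies were produced by the neural network potential OrbMol v2. This step has a barrier of 1.5 kcal/mol; the blind guess of 3.0 kcal/mol for the barrier was 1.5 kcal/mol too high. One conformer and arrangement of the partners was followed, and a lower one may exist.

Now the geometry. GFN2-xTB yielded the bond orders, of Wiberg's kind. Around H5 stand a bond order of 0.37 for N5-H5 at the saddle and a bond order of 0.50 for O4-H5. Around H10 stand a bond order of 0.73 for N10-H10 and a bond order of 0.17 for H10-O3. The pyridone carbon C8 and its oxygen share a bond order of 1.39 for O3-C8.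

The lengths come next, and the reactant has N5-H5 measuring 1.05 Å at the reactant end. Beside it stands N5-H5 measuring 1.34 Å in the transition state; the guess of 1.30 Å for N5-H5 came out 0.04 Å too short. On the ammonium side, the reactant has N10-H10 at 1.04 Å in the path's first minimum. N10-H10 in the transition structure, 1.08 Å, is shorter than N5-H5, 1.34 Å. The two bonds that form appear in the product as O4-H5 measuring 0.99 Å at the path's end and H10-O3 measuring 1.01 Å in the path's last minimum. H10-O3 at the transition state, 1.53 Å, is longer than O4-H5, 1.16 Å; the blind forecast of 1.40 Å for H10-O3 in the transition state lay 0.13 Å too short. The potential was trained to match ωB97M-V in def2-TZVPD. To match DFT on like steps, the energy of the saddle point was lowered by three tenths of a kcal/mol.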